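`COC(=O)C[C@@:7]12C[C@H](C)[C@@H:3]([N:5]=[N:4]1)[N:1]=[N:9]2`

Notes, reacting atoms first. C7 is a bridgehead and carries a methylene that leads to the methyl ester. C3 is the other bridgehead and carries a hydrogen. The ring carbon next to C3 carries a methyl group, and a ring methylene links that carbon to C7. Two of the bridges between C7 and C3 are nitrogen pairs, each with a double bond: N4 and N5 on one side, N9 and N1 on the other.

The step as drawn: `COC(=O)C[C@@:7]12C[C@H](C)[C@@H:3]([N:5]=[N:4]1)[N:1]=[N:9]2>>COC(=O)C[C:7]1=[N:4][N:5]=[CH:3][C@@H](C)C1.[N:1]#[N:9]`.

The step drawn here, read from left to right, is a retro-Diels-Alder loss of dinitrogen from the bridged adduct of an azine and an alkene or allene.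

Reading the drawing: C7-N9 and N1-C3 break, and N1 and N9 leave as dinitrogen. C7-N4 rises to a double bond, C3-N5 rises to a double bond, N1-N9 rises to a triple bond, and N5-N4 drops to a single bond. What remains is a six-membered ring of C7, N4, N5, C3 and the two other ring carbons, with the methyl group and the ester side chain still in place.

The saddle point and the minima on both sides were optimised at B3LYP-D3(BJ)/def2-SVP in gas phase, and every other level here is a single point on those structures. Open questions: how high is the saddle point above the reactant, how much energy separates the two sides, and how far do these numbers differ from level to level?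

What follows is electronic energy at B3LYP-D3(BJ)/def2-SVP in the gas phase, with each barrier counted from the reactant at its lowest located minimum, wherever nothing else is named. For the saddle point, the calculation finds a barrier that comes to 10.1 kcal/mol above the reactant at its lowest located minimum, in electronic energy at B3LYP-D3(BJ)/def2-SVP in the gas phase. The step as a whole comes with a -32.2 kcal/mol reaction energy between the separate, relaxed molecules of the two sides, in electronic energy at B3LYP-D3(BJ)/def2-SVP in the gas phase.

Next, keep the functional and swap the basis set, which makes the level B3LYP-D3(BJ)/6-31G(d). The single point on the saddle point and the reactant gives a barrier that comes to 10.0 kcal/mol above the reactant at its lowest located minimum, in electronic energy at B3LYP-D3(BJ)/6-31G(d)//B3LYP-D3(BJ)/def2-SVP in the gas phase. Between the two sides of the step stands a -30.8 kcal/mol reaction energy between the separate, relaxed molecules of the two sides, in electronic energy at B3LYP-D3(BJ)/6-31G(d)//B3LYP-D3(BJ)/def2-SVP in the gas phase. In electronic energy in the gas phase, the change from B3LYP-D3(BJ)/def2-SVP to B3LYP-D3(BJ)/6-31G(d)//B3LYP-D3(BJ)/def2-SVP moves the barrier, counted from the reactant at its lowest located minimum, by 0.1 kcal/mol: the two values count as about the same.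

Now keep that basis set and change the functional, which makes the level B3LYP/6-31G(d). Here the saddle point comes out with a barrier that comes to 9.4 kcal/mol above the reactant at its lowest located minimum, in electronic energy at B3LYP/6-31G(d)//B3LYP-D3(BJ)/def2-SVP in the gas phase. For the two sides, the single points yield a -36.5 kcal/mol reaction energy between the separate, relaxed molecules of the two sides, in electronic energy at B3LYP/6-31G(d)//B3LYP-D3(BJ)/def2-SVP in the gas phase. In electronic energy in the gas phase, the change from B3LYP-D3(BJ)/def2-SVP to B3LYP/6-31G(d)//B3LYP-D3(BJ)/def2-SVP moves the barrier, counted from the reactant at its lowest located minimum, by 0.7 kcal/mol: the two values count as about the same.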